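How high is the barrier to carrying one ring past the other in this molecule? We turn to the drawing.

`c1(Cl)c[cH:5][c:6]([c:9]([Cl:2])c1)-[c:8]1[n:3]c2sccn2[c:7]1/[CH:1]=N/N/C(=N\[H])N`

On the board we mark C8, a carbon of a five-membered ring fused to a second five-membered ring that holds sulfur, and C6, a carbon of a dichlorophenyl ring; the bond C8-C6 joins them and is the moving part. No bond forms or breaks: this is a turn about the bond that joins two aromatic rings, through the flat form. Next to the axis, C9 bears a chlorine, C5 bears a hydrogen, C7 bears an alkene or imine carbon and N3 is bare. Going through the plane brings C7 past C5 and N3 past C9. A second flat form, C7 beside C9, was left out. We keep our eyes on the one passage we have drawn. Structures and energies were obtained with the neural network potential OrbMol v2.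

The forecaster, with only the drawing and the motion in hand, saw two contacts resisting flatness. On one side the chlorine on C9 had to pass N3, which carried no hydrogen and offered little bulk, yet the chlorine's electron cloud met the nitrogen lone pair and added real electrostatic repulsion. On the other side H5 on C5 had to pass the hydrazone arm on C7, whose methine carbon carried H1, and the forecaster judged that the arm would bend away, with angles splaying at the top of the path, which would lower the cost. The five-membered ring splayed its outward bonds and eased both contacts compared with a true biphenyl, and this passage looked the better one because the chlorine faced the small nitrogen instead of the arm. Conjugation between the rings favoured flatness only slightly, so the start was judged strongly twisted, with the arm's demand for space keeping the rings apart. The barrier was put at a moderate height, above that of a simple aryl azole with one ortho group, because both sides were in contact.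

Now we turn to the calculation, and we take the energies first. The measure is gas-phase electronic energy, from the starting form, if nothing else is said. We find a 9.4 kcal/mol barrier in electronic energy and a barrier of 10.6 kcal/mol in free energy at 298 K, low modes after Grimme. The path started from one starting conformer. The guess for the barrier in electronic energy, 6.5 kcal/mol, proved 2.9 kcal/mol too low. The end lies at 0.1 kcal/mol in electronic energy against the start, which counts as level, and in free energy at 298 K the end lies at -0.1 kcal/mol against the start. The potential was fitted to ωB97M-V with def2-TZVPD. Next we follow the geometry along the path. The twist of one ring against the other moves from about 75° through 7° at the saddle point to about 70°. The guess for the twist at the start, 57°, lay about 18° too narrow. The torsion C7-C8-C6-C9 is 172° at the saddle. We trace both contacts on the drawing. Where C7 passes C5, the nearest approach is H1···H5 at 1.85 Å, and at the saddle point, where N3 meets C9, N3···Cl2 is down to 2.87 Å. Last, we look at the hinge itself. C8-C6 stays at 1.48 Å throughout, and the angle C8-C6-C5 keeps the value 120° from start to end.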